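`C1CC[S:4]CC1.CCC[CH2:1][F:2]`

As drawn, the sulfur S4 carries two ring methylene groups, while C1 carries a propyl chain, two hydrogens and F2. The sulfide `C1CCSCC1` is a saturated ring of six atoms, and the alkyl halide `CCCCF` is an unbranched chain of four carbons ending in fluorine. The reaction as drawn is `C1CC[S:4]CC1.CCC[CH2:1][F:2]>>CCC[CH2:1][S+:4]1CCCCC1.[F-:2]`. As drawn, from left to right, this step is a bimolecular alkylation of a sulfide by an alkyl halide to a sulfonium salt. Two bonds change: S4-C1 forms and C1-F2 breaks. On the right of the arrow the sulfur bears a positive formal charge, and F2 stands alone as the anion.

From the structures alone one would expect the sulfur to reach C1 from the side opposite F2. The forecaster reasoned that the sulfur is a good but neutral nucleophile and fluoride a weak leaving group, and it judged the barrier from that pairing. The forecaster expected the carbon-fluorine bond to resist stretching until the sulfur had come close, so that S4-C1 would change before C1-F2. The forecaster reasoned that the ion pair on the product side would be only moderately favourable, which should place the transition state late. The forecaster expected a single passage of C1 between sulfur and fluorine with no hidden intermediate, and it concluded that the path would run in one stage.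

The path itself can now be followed. For its energies, what follows is electronic energy at B3LYP-D3(BJ)/ma-def2-SVP (with p functions on hydrogen) in a conductor-like polarizable continuum model of acetonitrile wherever nothing else is named, with each barrier counted from the complex of the two partners; the geometries were optimised in that medium too. The bond orders are of Wiberg's kind, in the IAO basis and the charges are IAO charges. Attention belongs on C1 and its distances to S4 and F2, and in the calculation at 3% of the stretch of the path in which the bonds change the electronic energy at B3LYP-D3(BJ)/ma-def2-SVP (with p functions on hydrogen) in a conductor-like polarizable continuum model of acetonitrile is 10.2 kcal/mol above the complex of the two partners, with S4-C1 at 2.80 Å (bond order 0.05), C1-F2 at 1.48 Å (0.78). Staying with S4-C1 and C1-F2, at 49% of that stretch the energy is 28.5 kcal/mol, with S4-C1 at 2.41 Å (bond order 0.42), C1-F2 at 1.98 Å (0.35). The point at 49% of that stretch is not the path's end: its energy stands 20.8 kcal/mol above the minimum at the product end of the path. The step carries a 7.7 kcal/mol reaction energy in electronic energy between the minima at the two ends of the path at B3LYP-D3(BJ)/ma-def2-SVP (with p functions on hydrogen) in a conductor-like polarizable continuum model of acetonitrile.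

Where does the transition state lie? The transition state comes at 54% of the stretch of the path in which the bonds change. The blind forecast that the transition state would be late does not hold: the two forming and breaking bonds have made 58% of their change in bond order at the transition state, on average: by that measure (under 40% early, over 60% late) it is central; where it lies on the way, in per cent of the stretch, is another measure.

Do S4-C1 and C1-F2 change together or one after the other? S4-C1 reaches half of its change at 54% of the stretch of the path in which the bonds change, and C1-F2 reaches half of its change at 42% of that stretch. On the sequence, the blind forecast that S4-C1 would change before C1-F2 along the path has the numbers leaning against it: they put C1-F2 ahead, though not by enough on every measure for a firm call. As for the profile, the forecast that the path would run in one stage holds: the path has a single stage.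

How high is the barrier? The calculation gives a barrier of 36.0 kcal/mol in electronic energy above the complex of the two partners at ωB97M-V/def2-TZVP//B3LYP-D3(BJ)/ma-def2-SVP (with p functions on hydrogen) in a conductor-like polarizable continuum model of acetonitrile. The path's own energies give a barrier of 28.8 kcal/mol in electronic energy above the complex of the two partners at B3LYP-D3(BJ)/ma-def2-SVP (with p functions on hydrogen) in a conductor-like polarizable continuum model of acetonitrile. The blind forecast of 29.0 kcal/mol for the barrier in electronic energy above the complex of the two partners at B3LYP-D3(BJ)/ma-def2-SVP (with p functions on hydrogen) in a conductor-like polarizable continuum model of acetonitrile came out 0.2 kcal/mol too high, which counts as a hit.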